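Student: Here is the step I am stuck on, `[OH+]=C([C:4](F)=[CH2:9])[C:8](C(F)(F)F)=[CH2:7]>>OC1=[C:8](C(F)(F)F)[CH2:7][CH2:9][C+:4]1F`; what does it take to get from the left side to the right?

Tutor: Where between reactant and product does the saddle point of this step lie? Let us read the drawing carefully and build toward that. As drawn, from left to right, this step is a Nazarov cyclisation. On the left, a central carbon is double-bonded to an oxygen that bears a hydrogen and the positive charge. That central carbon holds two arms. One arm is C4, which bears a fluorine and is double-bonded to the methylene end C9. The other arm is C8, which bears a trifluoromethyl group and is double-bonded to the methylene end C7.

Now compare the right side. The new bond is C9-C7, joining the two methylene ends. The product as drawn holds a five-membered ring. C9-C4 drops to a single bond, and C8-C7 drops to a single bond. The oxygen is now a neutral hydroxyl group, C8 is double-bonded to the carbon that bears it, and the positive charge is drawn on the carbon that bears the fluorine.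

That leaves several open questions. How close are the methylene ends at the saddle point? How much bonding has built up between them, and what remains of the two drawn double bonds? Charges are IAO charges and bond orders are Wiberg bond orders in the IAO basis, at B3LYP-D3(BJ)/def2-SVP. The optimised transition state has C9-C7 at 2.19 Å at the transition state, and the path ends with C9-C7 at 1.53 Å at the product end of the path. The new bond carries a bond order of 0.40 for C9-C7 at the transition state, and C9-C7 has made 38% of its change in bond order. The two drawn double bonds stand at a bond order of 1.43 for C9-C4 and a bond order of 1.42 for C8-C7. Along the path from the open cation to the ring, the saddle point is early, and the path runs in one stage.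

What about the charges on the two methylene ends as they meet? The calculation places -0.18 e on C9 at the reactant end of the path beside -0.22 e on C9 at the transition state. For the other end, it sets -0.14 e on C7 at the reactant end of the path beside -0.15 e on C7 at the transition state.

How high is the climb to this saddle point, and where does the step end? The level is ωB97M-V/def2-TZVP//B3LYP-D3(BJ)/def2-SVP in the gas phase and the energies are given in electronic energy, unless something else is named; a barrier is counted from the reactant at its lowest located minimum. The calculation gives an 18.2 kcal/mol barrier in electronic energy above the reactant at its lowest located minimum at ωB97M-V/def2-TZVP//B3LYP-D3(BJ)/def2-SVP in the gas phase. What happens to the climb with a continuum of acetonitrile around the cation? Going from the gas phase to the SMD (solvation model based on density) continuum model of acetonitrile at B3LYP-D3(BJ)/def2-SVP, in electronic energy, lowers the barrier, counted from the reactant at its lowest located minimum, by 6.5 kcal/mol. Back in the gas phase, the step ends with a reaction energy in electronic energy between the separate, relaxed molecules of the two sides at ωB97M-V/def2-TZVP//B3LYP-D3(BJ)/def2-SVP in the gas phase that comes to -15.1 kcal/mol.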